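`COC(=O)CC[C:6]#[CH:2].C[S:1][OH:9]>>COC(=O)CC/[CH:6]=[CH:2]/[S@@:1](C)=[O:9]`

`CC(C)(C)OC[C:6]#[CH:2].C[S:1][OH:9]>>CC(C)(C)OC/[CH:6]=[CH:2]/[S@:1](C)=[O:9]`

One class holds both reactions shown: taken from left to right as drawn, either one is a syn addition of a sulfenic acid to an alkyne over five centres, giving the vinyl sulfoxide.

Both reactions share one partner on the left-hand side, the sulfenic acid, with a methyl group on S1, S1 bonded to O9, and H9 on O9. The other partner in each reaction is a terminal alkyne, with C2 bearing a hydrogen and C6 bearing a methylene carbon. The right-hand side of each reaction is a single molecule, the vinyl sulfoxide. Two new bonds stand there: C2-S1, which joins sulfur to the terminal carbon, and C6-H9, which places the hydrogen from O9 on the internal alkyne carbon. O9-H9 is gone. C6-C2, a triple bond on the left-hand side, is a double bond on the right-hand side; the sulfur-oxygen bond, single on the left-hand side, is drawn double on the right-hand side. The one group that is changed is attached to the methylene carbon on C6. In the (methoxycarbonyl)methyl member that carbon carries a (methoxycarbonyl)methyl group, whose own methylene bears the ester; in the tert-butoxy member it carries a tert-butoxy group through oxygen. On both sides of each reaction, that methylene carbon lies between the group and C6, and no atom of the group has a bond that changes.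

Which member has the lower, that is the more negative, reaction energy is said only for differences above 1.0 kcal/mol; the level B3LYP-D3(BJ)/def2-SVP and electronic energy are common to the four reaction energies; the four numbers rest on the structures optimised in the gas phase; either member's reaction energy is a difference between the separate, relaxed molecules of the two sides: right-hand side less left-hand side. The (methoxycarbonyl)methyl member has a reaction energy of -25.9 kcal/mol in the gas phase, the tert-butoxy member one of -29.0 kcal/mol; the two differ by 3.1 kcal/mol, with the tert-butoxy member the lower. In a conductor-like polarizable continuum model of acetonitrile the reaction energy of the (methoxycarbonyl)methyl member is -23.6 kcal/mol and that of the tert-butoxy member -28.3 kcal/mol; the tert-butoxy member's reaction energy is the lower of the two, by 4.7 kcal/mol. Run the tert-butoxy member's reaction forwards and the (methoxycarbonyl)methyl member's backwards, on paper: the energy of that exchange is the tert-butoxy member's reaction energy less the (methoxycarbonyl)methyl member's. The (methoxycarbonyl)methyl member's reaction energy shifts by +2.3 kcal/mol between the gas phase and the conductor-like model of acetonitrile; the tert-butoxy member's shifts by +0.7 kcal/mol; the difference was -3.1 kcal/mol and becomes -4.7 kcal/mol: a change of 1.6 kcal/mol. For 217 pairs from 172 reactions of the class, 0.5 kcal/mol is the median size of a difference's change, 0.7 kcal/mol that of a reaction energy's shift; in eight pairs out of ten the change is 0.9 kcal/mol or less; a lower member can be named in the gas phase in 144 pairs: in the conductor-like model of acetonitrile the same member is lower in 133, the other in none, and the call is too close in 11; this pair is part of that count. For a pair of the class that was not counted, no correction is applied: the difference in the gas phase is taken over in the conductor-like model of acetonitrile, and eight times out of ten that misses by 0.9 kcal/mol or less; the ranking is kept in 133 of 144 ranked pairs; for a single reaction energy the median shift is 0.7 kcal/mol, above the difference's 0.5 kcal/mol yet under two times that; the counts compare one setting with the other and give no verdict on the continuum model. This pair: a change of 1.6 kcal/mol in the difference, outside the 0.9 kcal/mol that covers eight pairs in ten; the ranking is the same both times: the tert-butoxy member lies lower in the gas phase and in the conductor-like model of acetonitrile.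

How often such an estimate holds was counted on some computed cases of the class; for further cases it may hold less often.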